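`CS[C:4]1=[C:9](C)[C@H:7]2[O:5][C:2](=O)[C@:11]1(C(F)(F)F)[CH:1]=[CH:6]2`

The bonds to break here are C11-C2 and C7-O5, and you can read them straight off the drawn reaction: `CS[C:4]1=[C:9](C)[C@H:7]2[O:5][C:2](=O)[C@:11]1(C(F)(F)F)[CH:1]=[CH:6]2>>O=[C:2]=[O:5].CS[c:4]1[c:11](C(F)(F)F)[cH:1][cH:6][cH:7][c:9]1C`. The step drawn here, read from left to right, is a retro-Diels-Alder loss of carbon dioxide from the bicyclic adduct of a 2-pyrone and an alkyne.

So what is the reactant? It is one bicyclic lactone with two bridgehead carbons, C7 and C11. Three bridges join them. One bridge is the lactone link, with O5 on C7 and C2 on C11, and C2 also carries the carbonyl oxygen. The second bridge runs through C1 and C6, with C1 on C11 and C6 on C7, and C1-C6 is drawn double. The third runs through C4 and C9, with C4 on C11 and C9 on C7, and C4-C9 is drawn double as well. Trace any two bridges and you close a ring of six atoms.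

What do you find on and around the reacting atoms? C11 carries the trifluoromethyl group and has no hydrogen. C7 carries one hydrogen. Next to C11, C4 carries the methylthio group, bound through its sulfur. Next to C7, C9 carries a methyl group. C1 and C6 each carry one hydrogen.

What forms, as drawn? Every bond in the products links atoms that are already bonded in the reactant, and you will find no new connection anywhere. Now cut C11-C2 and C7-O5. The lactone bridge comes away as a unit: C2, O5 and the carbonyl oxygen make carbon dioxide, and O5-C2 rises to a double bond.

And what remains? The carbons C4, C11, C1, C6, C7 and C9 stay in one ring, the benzene ring of the other product. In that product C1-C6 and C4-C9 are drawn as ring bonds of the benzene ring, and so are C11-C1, C11-C4, C6-C7 and C7-C9. Walk round it: C4 has the methylthio group, with the trifluoromethyl group on C11 to one side and the methyl group on C9 to the other. C1, C6 and C7 complete the ring, each with its hydrogen. Each group stays on the carbon that carried it in the reactant.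

How far a bond has come means the share that it has made of its change in Wiberg bond order between the path's two ends; energies are electronic, at B3LYP-D3(BJ)/def2-SVP, in the gas phase, counted from the minimum at the reactant end of the path. The step has a barrier of 16.2 kcal/mol and a reaction energy of -51.2 kcal/mol. The saddle point in numbers: C11-C2 1.80 Å (bond order 0.61) and C7-O5 1.93 Å (bond order 0.44). 41%: so far, on the mean, the two breaking bonds have come at the saddle point; over 372 steps of the class, computed alike, the median is 39%, and the middle eight tenths run from 36% to 41%: this step lies at the upper edge of that span, within a point of its end. Cut in two at their median reaction energy, -53.4 kcal/mol, these steps stand so: the more downhill half has its saddle points at a median of 39%, the other half at 39%: within a point of each other: in this class the two halves do not part; this step is of the less downhill half. Beside two other classes computed alike, from the most downhill on, each with its median reaction energy and the median of how far the bonds have come at its saddle points: this step's own class, 372 steps: -53.4 kcal/mol, 39%; 82 steps of the kind a transfer of two hydrogens from an amine borane to an imine: -20.6 kcal/mol, 38%; 167 steps of the kind a [2+2] cycloreversion of a beta-lactone to a ketene and a carbonyl compound: +25.3 kcal/mol, 62%. Of every 100 steps of this step's class 0 have the bond in C11-C2's place further along at the saddle point, 83 the one in C7-O5's place, and in 17 the two are level or no call can be made; in this step C7-O5 is the further along. In this step's class the bonds have come within 3 points of the class's median in eight of ten or more of the steps: so much to allow for on a next step of the class.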